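How high is the barrier to turning the amide that carries the isopropyl group? Take the drawing first: `C[CH:5]([C:3]([NH:2][c:7]1c(Cl)cc(c[cH:1]1)NC(c1ccccn1)=O)=[O:6])C`. The moving part is C3-N2. The carbonyl carbon C3 holds O6 and the isopropyl group through C5, and N2 holds H2 and the ring carbon C7. The ring atoms flanking C7 are C1, with its hydrogen, and a carbon bearing chlorine, while opposite C7 another amide leads out to a pyridine ring. The motion is a rotation about the carbon-nitrogen bond of an N-aryl amide. The whole turn was traced from a starting minimum, over a saddle point, to a second minimum. Behind both energies and geometries stands OrbMol v2, which is a neural network potential.

The forecaster, seeing only the drawing and the motion, reasoned that C3-N2 held partial double-bond character and that turning it would break the overlap between the nitrogen lone pair and the carbonyl. In the starting form, the forecaster noted, the ring could lie almost in the amide plane, letting the hydrogen on C1 touch O6 weakly while H2 leaned toward the chlorine. The forecaster judged that the lone pair was already partly shared with the ring and that the branched group at C5 strained the planar form, and so took the barrier to lie below that of a simple alkyl amide. The forecaster thought the para amido group only a mild influence and noted that in the gas phase nothing stabilised the polar planar form. For the end form, the forecaster pictured H2 facing O6 and the ring pushed toward the isopropyl group and twisted out of plane, with the chlorine adding to the crowding and both weak contacts lost, and so judged it clearly higher. At the saddle point, the forecaster reasoned, the bond would lose its double-bond character and the nitrogen would pyramidalise, which would lengthen C3-N2.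

Here is what the calculation found. The zero is the starting minimum, with gas-phase electronic energy, save where noted. The calculation yields a 16.3 kcal/mol barrier in electronic energy. The barrier belongs to a single initial conformer. At the same stationary points, thermal terms give a free energy barrier of 15.8 kcal/mol at 298 K (Grimme's treatment of low modes). The guess for the barrier in electronic energy, 15.5 kcal/mol, proved 0.8 kcal/mol too low. The path also carries a return barrier of 12.4 kcal/mol in electronic energy. Counted from the start, the final form is 3.9 kcal/mol higher in electronic energy. The free energy of the step at 298 K comes to 3.7 kcal/mol. On the end minus the start in electronic energy the forecaster gave 5.0 kcal/mol, which is 1.1 kcal/mol too high. Those are the energies, and the shape comes next. The potential was built to copy ωB97M-V/def2-TZVPD.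

In the first minimum C7 stands on the side of O6, and in the second minimum H2 does. Two torsions trace the turn. In the first minimum the torsion O6-C3-N2-H2 is about 180°, at the saddle point 68°, in the second minimum about 10°. In the first minimum the torsion O6-C3-N2-C7 is about 5°, at the transition state -63°, in the second minimum about 180°. At the saddle point C7 and H2 straddle the carbonyl plane and lean toward O6. Only one of the two ways over the top was computed. N2-C7 turns as well on the way. The tilt about N2-C7, counted from flat, goes from about 5° in the first minimum to about 30° at the transition state and to about 60° in the second minimum. The total of the bond angles around N2 is 360° in the first minimum, about 340° at the saddle point and 359° in the second minimum. In the first minimum C3-O6 is 1.22 Å, at the transition state 1.20 Å, in the second minimum 1.22 Å. At the saddle point C3-C5 measures 1.51 Å; it is 1.52 Å in the first minimum and 1.52 Å in the second minimum. C3-N2 runs from 1.37 Å through 1.45 Å at the saddle to 1.38 Å. The guess of 1.44 Å for the axis at the transition state lay 0.01 Å too short.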